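`COC(=O)[C:1]1=[C:6](c2ccc([N+](=O)[O-])cc2)[CH2:2][N:8]=[N:9][CH2:7]1`

The two bonds that have to break are C2-N8 and C7-N9, in the reaction as drawn: `COC(=O)[C:1]1=[C:6](c2ccc([N+](=O)[O-])cc2)[CH2:2][N:8]=[N:9][CH2:7]1>>COC(=O)[C:1]([C:6](c1ccc([N+](=O)[O-])cc1)=[CH2:2])=[CH2:7].[N:8]#[N:9]`. As drawn, from left to right, this step is a retro-Diels-Alder loss of dinitrogen from a 3,6-dihydropyridazine to a diene. No new bond links two atoms that were unbonded in the reactant; everything else on my list is a change of order between atoms already joined. C2-C6 rises to a double bond, C1-C7 rises to a double bond, C6-C1 drops to a single bond, and N9-N8 rises to a triple bond.

Reading the reactant properly, since I keep mixing up the labels. It is a six-membered ring. Going round it, the atoms are C1, C6, C2, N8, N9, C7, and back to C1. C1 carries the ester group, C6 carries the nitrophenyl group, and these two carbons share the carbon-carbon double bond of the ring. N8 and N9 share the other double bond. C2 and C7 are the two methylene carbons, and each holds one nitrogen. C2 is joined to C6 and C7 is joined to C1, so the two sides of the ring are different: C2-N8 has the nitrophenyl-bearing carbon next door, C7-N9 the ester-bearing carbon. Neither group has a bond on the list of changes. Across the arrow, an open chain runs C2, C6, C1, C7, with methylene ends at C2 and C7, and N8 and N9 leave as dinitrogen.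

Four things are open. Where on the path does the transition state lie? How high is the barrier? Do C2-N8 and C7-N9 change together, or one after the other? And what is the energy of the whole step?

Conventions for these notes: unless something else is named, an energy here is an electronic energy at B3LYP-D3(BJ)/def2-SVP in the gas phase, and a barrier is counted from the minimum at the reactant end of the path. For the bonds, by bond order is meant the Wiberg bond order in the IAO basis.

Following the path from the reactant end, the transition state comes at 30% of the stretch of the path in which the bonds change. Judged by how far the bond changes have come, the transition state is early. The two carbon-nitrogen bonds of the ring are what to look at there: at 30% of the stretch of the path in which the bonds change the electronic energy at B3LYP-D3(BJ)/def2-SVP in the gas phase is 9.8 kcal/mol above the minimum at the reactant end of the path, with C2-N8 at 1.96 Å (bond order 0.51), C7-N9 at 1.72 Å (0.65).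

For the height of the barrier, the calculation gives a 9.8 kcal/mol barrier in electronic energy above the minimum at the reactant end of the path at B3LYP-D3(BJ)/def2-SVP in the gas phase. Beside it stands a 12.5 kcal/mol barrier in electronic energy above the minimum at the reactant end of the path at ωB97M-V/def2-TZVP//B3LYP-D3(BJ)/def2-SVP in the gas phase.

Now the question of sequence for those two carbon-nitrogen bonds. Along the path the bonds change in one stage. Bond by bond, C2-N8 reaches half of its change at 32% of the stretch of the path in which the bonds change, and C7-N9 reaches half of its change at 41% of that stretch.

Next, stay on the same two bonds and move on along the path: at 96% of the stretch of the path in which the bonds change the electronic energy at B3LYP-D3(BJ)/def2-SVP in the gas phase is 18.0 kcal/mol below the minimum at the reactant end of the path, with C2-N8 at 2.54 Å (bond order 0.05), C7-N9 at 2.46 Å (0.06). At 96% of that stretch the path is not yet at its end: the energy there lies 14.3 kcal/mol above the minimum at the product end of the path. The step as a whole has a reaction energy in electronic energy between the minima at the two ends of the path at B3LYP-D3(BJ)/def2-SVP in the gas phase that comes to -32.3 kcal/mol. On the same geometries the more reliable ωB97M-V/def2-TZVP gives this step a reaction energy of -37.8 kcal/mol.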